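The forecaster thought of a four-membered ring the moment it saw the chain. I retrace that. In `C[C:8](N)([CH:7]=O)[NH:3][CH:4]=O` the atoms C7, C8, N3 and C4 are bonded in a row. C7 is the aldehyde carbon on C8. C4 is the formyl carbon on N3. The products are `[H]/[N:3]=[C:8](\C)N` and `O=[CH:4][CH:7]=O`. C7-C4 forms, and that closes a ring of four atoms. C8-C7 breaks. N3-C4 breaks. C8-N3 rises to a double bond.

Now the reasoning from the structures alone. The forecaster reasoned that an exchange across four centres would be costly by its nature. It reasoned that the lone pairs on nitrogen and on the carbonyl oxygens should ease part of that cost. It thought the amino and methyl groups on the quaternary carbon would support the developing amidine carbon. The forecaster concluded that cutting two single bonds in one small ring would still demand a barrier above that of an ordinary polar step. For the geometry, the forecaster pictured the breaking carbon-carbon bond as stretched beyond its resting length but not yet severed. The forming carbon-carbon bond should become a real bond only towards the end of the motion, so the forecaster expected it to be the longer of the two. Breaking and making would then advance to like degrees, and the forecaster judged the saddle point to be central.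

I start with the geometry. The bond that has to go starts with a C8-C7 distance of 1.56 Å at the reactant end of the path. At the saddle point the calculation gives a C8-C7 distance of 2.27 Å at the transition state. On this length: the forecast of 2.00 Å for C8-C7 was 0.27 Å too short.

Next the new bond. The calculation gives a C7-C4 distance of 2.00 Å, on its way to a C7-C4 distance of 1.52 Å at the product end of the path. On this length: the blind forecast of 2.10 Å for C7-C4 at the transition state was 0.10 Å too long, which counts as a hit. Side by side, C7-C4 at the transition state, 2.00 Å, is shorter than C8-C7, 2.27 Å. So the guess that the forming bond would be the longer of the two does not hold.

The third bond is the amide one. It goes from an N3-C4 distance of 1.35 Å at the reactant end of the path to an N3-C4 distance of 1.50 Å at the transition state.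

How far has each bond come? I need a convention: the charges are IAO charges and the bond orders are of Wiberg's kind, in the IAO basis, at B3LYP-D3(BJ)/def2-SVP. By that count, C8-C7 has made 76% of its change in bond order at the transition state. Then C7-C4 has made 44% of its change in bond order, and N3-C4 has made 34% of its change in bond order. Against the guess that they would advance to like degrees, the breaking of C8-C7 has run ahead of the making of C7-C4. Between the two breaking bonds, at the transition state, C8-C7 is further along than N3-C4. As for the shape of the route, the path runs in one stage. On average, the three forming and breaking bonds have made 51% of their change in bond order on average at the transition state. On the position of the saddle point: the blind forecast that the transition state would be central holds: the transition state is central.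

Now the height. The convention for it: unless something else is named, an energy here is an electronic energy at ωB97M-V/def2-TZVP on geometries from B3LYP-D3(BJ)/def2-SVP in the gas phase, and a barrier is counted from the minimum at the reactant end of the path. Between the two ends the calculation gives a reaction energy of 18.6 kcal/mol in electronic energy between the minima at the two ends of the path at ωB97M-V/def2-TZVP//B3LYP-D3(BJ)/def2-SVP in the gas phase. For the climb, two other levels come before the one I care about. One gives a barrier in electronic energy above the minimum at the reactant end of the path at B3LYP-D3(BJ)/def2-SVP in the gas phase that comes to 62.3 kcal/mol. Another gives a barrier in electronic energy above the minimum at the reactant end of the path at M06-2X/def2-TZVP//B3LYP-D3(BJ)/def2-SVP in the gas phase that comes to 66.3 kcal/mol. The reference calculation gives a barrier in electronic energy above the minimum at the reactant end of the path at ωB97M-V/def2-TZVP//B3LYP-D3(BJ)/def2-SVP in the gas phase that comes to 66.4 kcal/mol. On the barrier: the blind forecast of 49.0 kcal/mol for the barrier in electronic energy above the minimum at the reactant end of the path at ωB97M-V/def2-TZVP//B3LYP-D3(BJ)/def2-SVP in the gas phase was 17.4 kcal/mol too low.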